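A: Here is the step as drawn: `C[C@H]1[C@H](S(C)(=O)=O)[C@:4]2(C)[N:3]=[CH:1][C@H:9]1[N:2]=[N:7]2>>C[C@H]1[C@H](S(C)(=O)=O)[C:4](C)=[N:3][CH:1]=[CH:9]1.[N:2]#[N:7]`. C4 carries a methyl group and is bonded to N3, N7 and the ring carbon bearing the methylsulfonyl group. C9 carries a hydrogen and is bonded to C1, N2 and the ring carbon bearing the other methyl group.

B: Which bonds change?

A: C4-N7 and N2-C9 break, and N2 and N7 leave as dinitrogen. In the ring, C4-N3 rises to a double bond, C9-C1 rises to a double bond, and C1-N3 drops to a single bond. As drawn, from left to right, this step is a retro-Diels-Alder loss of dinitrogen from the bicyclic adduct of an azine and an alkene.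

B: What would one expect from the structures alone?

A: The forecaster reasoned that both bonds to the azo nitrogens would stretch in one roughly synchronous event. It argued that the conjugated ring product should help that event. It also expected the methyl-bearing C4 to help. Both points should place the barrier somewhat below that of the unsubstituted parent.

B: And the energy of the whole step?

A: The forecaster reasoned that two carbon-nitrogen single bonds and an azo double bond would be traded for the nitrogen triple bond and two new double bonds. It concluded that the reaction energy should be negative.

B: What convention do the numbers follow?

A: The level is ωB97M-V/def2-TZVP//B3LYP-D3(BJ)/def2-SVP in the gas phase and the energies are given in electronic energy, unless something else is named; a barrier is counted from the reactant at its lowest located minimum.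

B: Then how high is the saddle point?

A: The calculation finds a barrier of 9.6 kcal/mol in electronic energy above the reactant at its lowest located minimum at ωB97M-V/def2-TZVP//B3LYP-D3(BJ)/def2-SVP in the gas phase. The blind forecast of 31.0 kcal/mol for the barrier in electronic energy above the reactant at its lowest located minimum at ωB97M-V/def2-TZVP//B3LYP-D3(BJ)/def2-SVP in the gas phase was 21.4 kcal/mol too high.

B: Now add the zero-point term.

A: That step yields a barrier of 7.7 kcal/mol in electronic energy with zero-point energy above the reactant at its lowest located minimum at ωB97M-V/def2-TZVP//B3LYP-D3(BJ)/def2-SVP in the gas phase.

B: And what exactly is the enthalpy of activation?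

A: It is the heat taken up per mole at constant pressure on the way from the reactant to the transition state. Here the climb comes out as a barrier of 8.0 kcal/mol in enthalpy above the reactant at its lowest located minimum at ωB97M-V/def2-TZVP//B3LYP-D3(BJ)/def2-SVP in the gas phase.

B: Free energy next?

A: The harmonic treatment gives a barrier of 7.4 kcal/mol in free energy (harmonic, 1 atm) above the reactant at its lowest located minimum at ωB97M-V/def2-TZVP//B3LYP-D3(BJ)/def2-SVP in the gas phase. Grimme's handling of the low modes has a barrier of 7.4 kcal/mol in free energy (low modes after Grimme, 1 atm) above the reactant at its lowest located minimum at ωB97M-V/def2-TZVP//B3LYP-D3(BJ)/def2-SVP in the gas phase.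

B: And the standard state?

A: Harmonic vibrations at the molar state yield a barrier of 7.4 kcal/mol in free energy (harmonic, 1 M) above the reactant at its lowest located minimum at ωB97M-V/def2-TZVP//B3LYP-D3(BJ)/def2-SVP in the gas phase. The low-mode handling there has a barrier of 7.4 kcal/mol in free energy (low modes after Grimme, 1 M) above the reactant at its lowest located minimum at ωB97M-V/def2-TZVP//B3LYP-D3(BJ)/def2-SVP in the gas phase.

B: Where else could the count start?

A: The end of the path is a starting point of its own, and from it we have a barrier of 9.6 kcal/mol in electronic energy above the minimum at the reactant end of the path at ωB97M-V/def2-TZVP//B3LYP-D3(BJ)/def2-SVP in the gas phase.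

B: Where does the step lead?

A: The path shows a reaction energy of -38.5 kcal/mol in electronic energy between the minima at the two ends of the path at ωB97M-V/def2-TZVP//B3LYP-D3(BJ)/def2-SVP in the gas phase. The geometry method yields a reaction energy of -37.2 kcal/mol in electronic energy between the minima at the two ends of the path at B3LYP-D3(BJ)/def2-SVP in the gas phase. The separated molecules give a reaction energy of -36.9 kcal/mol in electronic energy between the separate, relaxed molecules of the two sides at ωB97M-V/def2-TZVP//B3LYP-D3(BJ)/def2-SVP in the gas phase. The blind forecast of -46.0 kcal/mol for the reaction energy in electronic energy between the separate, relaxed molecules of the two sides at ωB97M-V/def2-TZVP//B3LYP-D3(BJ)/def2-SVP in the gas phase was 9.1 kcal/mol too low.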